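Which bonds have to be made and broken in `F[C:7](=[CH2:1])[CH:4]=[O:5].C1CO[CH:2]=[CH:9]C1>>F[C:7]1=[CH:4][O:5][C@@H:2]2OCCC[C@@H:9]2[CH2:1]1`, and how firm is the figure for its barrier?

The step drawn here, read from left to right, is a hetero-Diels-Alder reaction of a heterodiene with an alkene.

Let us take the bonds by their labels. Two new bonds have to be made: C1-C9 and O5-C2. Nothing comes apart entirely, yet four bonds change their order as drawn. C1-C7 drops to a single bond. C4-O5 drops to a single bond. C9-C2 drops to a single bond. C7-C4 rises to a double bond.

Now the molecules that carry these bonds. The heterodiene is `F[C:7](=[CH2:1])[CH:4]=[O:5]`. Its four reacting atoms run in a chain from the methylene end C1 through C7 and C4 to the carbonyl oxygen O5. C7 bears the fluorine atom, and C4 bears one hydrogen. The alkene is `C1CO[CH:2]=[CH:9]C1`, a six-membered ring of one oxygen atom and five carbon atoms. Its double bond joins the ring atoms C2 and C9. C2 bears the ring oxygen, C9 bears a ring methylene group, and each bears one hydrogen. The methylene end C1 meets C9, and the carbonyl oxygen O5 meets C2. At the saddle point the reacting atoms form a ring of six atoms, and the shape is exo.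

The product `F[C:7]1=[CH:4][O:5][C@@H:2]2OCCC[C@@H:9]2[CH2:1]1` has a new six-membered ring, fused to the old ring along C9-C2. C2 now bears two oxygen atoms, O5 and the ring oxygen, and the fluorine on C7 stands on the new double bond to C4.

Geometries from B3LYP-D3(BJ)/def2-SVP; on them electronic energies in the gas phase, barriers from the separated molecules.

+0.2 kcal/mol: by so much this step's barrier moves from M06-2X/def2-TZVP, 25.2 kcal/mol, to ωB97M-V/def2-TZVP, 25.4 kcal/mol.

The 153 steps of its class computed alike show +0.4 kcal/mol in the median for that change, eight of ten between 0.0 kcal/mol and +0.8 kcal/mol: this step lies inside that span.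

Between M06-2X/def2-TZVP and ωB97M-V/def2-TZVP the class's median move is small, +0.4 kcal/mol: on a next step of this class computed alike it is the allowance that counts: 0.4 kcal/mol around the barrier at M06-2X/def2-TZVP with the median added, as in eight of ten or more of these steps.

For this step the sum is 25.6 kcal/mol and the barrier at ωB97M-V/def2-TZVP 25.4 kcal/mol: 0.2 kcal/mol apart, within the allowance; with nothing added the two barriers lie 0.2 kcal/mol apart; this step is itself among the 153 steps counted.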